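`FC(F)(F)[C@H:5]([CH:1]=[CH2:2])[O:4][C:7](C(F)(F)F)=[NH:9]`

Trifluoromethyl groups sit on two of the reacting atoms, C5 and C7, in `FC(F)(F)[C@H:5]([CH:1]=[CH2:2])[O:4][C:7](C(F)(F)F)=[NH:9]>>FC(F)(F)/[CH:5]=[CH:1]\[CH2:2][NH:9][C:7](C(F)(F)F)=[O:4]`. The step drawn here, read from left to right, is a [3,3]-sigmatropic rearrangement of an allylic imidate to an amide (the Overman type). In the reactant, C5 is a stereocentre that carries one hydrogen, a trifluoromethyl group, O4 and a vinyl group made up of C1 and C2, with C2 as its methylene end. O4 links C5 to C7, the imidate carbon, which is doubly bonded to N9, and N9 carries one hydrogen. The product is an open-chain amide in which C7 bears O4 as its carbonyl oxygen and N9 as its amide nitrogen. The N9-C2 bond forms at the methylene end of the vinyl group, and the O4-C5 bond breaks. C7-O4 rises to a double bond and N9-C7 drops to a single bond. C1-C2 drops to a single bond and C5-C1 rises to a double bond. On this new alkene, the trifluoromethyl group on C5 and the carbon C2 on C1 stand cis as drawn, and C5 is no longer a stereocentre. At the saddle point, N9, C7, O4, C5, C1 and C2 form a ring of six atoms in a chair shape. The zero of every barrier is the reactant at its lowest located minimum; nothing was optimised in a solvent model: the gas-phase geometries are kept, and the energy in such a model is computed on them as they are; one level serves throughout, B3LYP-D3(BJ)/def2-SVP, and the energies are electronic. From the gas phase to a conductor-like polarizable continuum model of acetonitrile this step's barrier goes from 35.0 kcal/mol to 33.5 kcal/mol: a change of -1.5 kcal/mol. Looking at all 395 counted steps of this class, the barrier shifts by a median of -1.9 kcal/mol, in eight of ten steps by -3.3 kcal/mol to -0.4 kcal/mol; this step, itself counted, lies within that span. For a further step that belongs to this class, its barrier in the gas phase less 1.9 kcal/mol stands for the one in the conductor-like model of acetonitrile; the margin that goes with the estimate is 1.5 kcal/mol, the farthest that the span runs from its median; the margin tells how well the one medium's barrier can stand in for the other's, nothing on the continuum model's accuracy; the margin of this class is larger than half of its median shift (1.5 kcal/mol against 1.9 kcal/mol): in eight of ten counted steps the barrier shifts the same way, by -3.3 kcal/mol at one end and -0.4 kcal/mol at the other. Carried out on this step, the rule gives 35.0 kcal/mol less 1.9 kcal/mol, that is 33.1 kcal/mol; in the conductor-like model of acetonitrile the calculation finds 33.5 kcal/mol; the gap, 0.4 kcal/mol, lies inside the margin; had nothing been taken off, 1.5 kcal/mol would lie between the two.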